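What can be read off the drawings before any number is asked for? In the hydroxy member, `C/[CH:6]=[N:2]/[C:5](O)=[CH:9]\C`, a chain of four atoms runs C9, C5, N2, C6. C9 and C6 are the two chain termini, and each carries a methyl group and a hydrogen. C5 sits between C9 and N2, and it bears the hydroxy group. The product `C[CH:6]1[N:2]=[C:5](O)[CH:9]1C` is a ring of four atoms. Between the two drawings C6-C9 forms, C5-C9 drops to a single bond, C5-N2 rises to a double bond and C6-N2 drops to a single bond.

What differs from member to member? Only the group on C5. The amino member `C/[CH:9]=[C:5](N)\[N:2]=[CH:6]\C` has a nitrogen with a lone pair there, the hydroxy member an oxygen with lone pairs. The hydrogen member `C/[CH:9]=[CH:5]\[N:2]=[CH:6]\C` and the methyl member `C/[CH:9]=[C:5](C)\[N:2]=[CH:6]\C` have no lone pair at that place. The varied group is thus bonded to an atom whose two chain bonds both change, next to C9 and two bonds from C6.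

What would one expect from that alone? The forecaster reasoned that the new double bond to nitrogen would be polarised away from C5, so that C5 should turn partly positive. It reasoned that a lone pair on the group at C5 could feed this centre, and that a stronger donor should give a lower barrier. The amino group was expected to donate best and to favour the product side as well. The forecaster thought that oxygen would share its lone pair less readily, which should put the hydroxy member second. The methyl group was expected to help only weakly, and the hydrogen member should then have the highest barrier.

How high are the barriers, and by what convention? Here energies are given in electronic energy at B3LYP-D3/TZVP in the gas phase, unless something else is named, and a barrier is counted from the reactant as the data set optimised it on its own. The energies are the RGD1 data set's own, at B3LYP-D3/TZVP; the set assigned each saddle point to its reaction with a trained classifier and reports no path followed from any of them at a DFT level; bond orders and charges are ours, at B3LYP-D3(BJ)/def2-SVP on the data set's geometries. On the ranking of the four members, the blind forecast that the barriers would rise in the order the amino member, the hydroxy member, the methyl member and the hydrogen member holds: in rising order of the barrier in electronic energy at B3LYP-D3/TZVP in the gas phase (above the reactant as the data set optimised it on its own): the amino member, 34.9 kcal/mol; the hydroxy member, 38.6 kcal/mol; the methyl member, 42.5 kcal/mol; the hydrogen member, 47.8 kcal/mol. The calculation leaves a range of 12.9 kcal/mol between the smallest and the largest value of the barrier in electronic energy at B3LYP-D3/TZVP in the gas phase (above the reactant as the data set optimised it on its own) in the series.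

What does each ring closure cost or return overall? The four members stand in rising order of the reaction energy in electronic energy at B3LYP-D3/TZVP in the gas phase (between the molecules of the two sides, each as the data set optimised it on its own): the amino member, 0.5 kcal/mol; the hydroxy member, 2.5 kcal/mol; the methyl member, 6.8 kcal/mol; the hydrogen member, 14.5 kcal/mol. Does the reaction energy go along with the barrier here? Among the four members, the reaction energy rises with the barrier in electronic energy at B3LYP-D3/TZVP in the gas phase.

Now the new bond at the saddle point. The optimised structures have C6-C9 at 2.20 Å at the transition state of the hydroxy member, C6-C9 at 2.19 Å at the transition state of the amino member and C6-C9 at 2.16 Å at the transition state of the methyl member, and beside them stands C6-C9 at 2.14 Å at the transition state of the hydrogen member. Among the four members, in every pair that differs in both, the lower barrier in electronic energy at B3LYP-D3/TZVP in the gas phase goes with the longer C6-C9 distance at the transition state; in three further pairs the barrier differs though that distance does not.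

Next come the charges, for which the bond orders are of Wiberg's kind, in the IAO basis and the charges are IAO charges, at B3LYP-D3(BJ)/def2-SVP on the data set's geometries. For the carbon next to the varied group the members stand in rising order of the charge on C9 at the transition state: the amino member, -0.25 e, and the hydroxy member, -0.23 e, about the same; the methyl member, -0.20 e, and the hydrogen member, -0.19 e, about the same. Among the four members, in every pair that differs in both, the lower barrier in electronic energy at B3LYP-D3/TZVP in the gas phase goes with the more negative charge on C9 at the transition state; in two further pairs the barrier differs though that charge does not.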